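`COC(=O)[C:1](=[CH:6]/[CH:5]=[CH2:3])/[CH:4]=[CH:10]\[CH3:2]`

Note to self, groups first: the ester group sits on C1, a methyl group (C2, carrying H2) closes the chain at one end, and a methylene end (C3) closes it at the other: `COC(=O)[C:1](=[CH:6]/[CH:5]=[CH2:3])/[CH:4]=[CH:10]\[CH3:2]>>COC(=O)[C:1](/[CH:6]=[CH:5]\[CH3:3])=[CH:4]/[CH:10]=[CH2:2]`. As drawn, from left to right, this step is a [1,7]-sigmatropic hydrogen shift.

Reading the reactant along the chain gives C2, C10, C4, C1, C6, C5, C3: seven carbons in an open row, no ring anywhere. It is a conjugated triene with a methyl ester on it. As drawn, C10-C4, C1-C6 and C5-C3 are the three double bonds, and C2-C10, C4-C1 and C6-C5 are single. C1 is the middle carbon of the seven; it has no hydrogen and bears the ester group, three bonds away from each of C2 and C3. C4, C10, C5 and C6 carry one hydrogen each, C3 carries two, and C2 carries three, H2 among them. Neither C2 nor C3 bears anything beyond hydrogen and its chain neighbour. Double-bond geometry as drawn: across C10-C4, C1 and C2 stand on the same side; across C1-C6, C4 and C5 stand on the same side.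

What changes: H2-C2 breaks and H2-C3 forms, both bonds to the one hydrogen. In the same step C10-C4, C1-C6 and C5-C3 each drop to a single bond, while C2-C10, C4-C1 and C6-C5 each rise to a double bond. New in the product: C3 is the methyl end, holding the former H2, and C2 is the methylene end. Across C6-C5, C1 and C3 stand on the same side; across C4-C1, C6 and C10 do. Without the labels, the product is the same compound as the reactant, with C2 and C3 having traded roles.

The geometries come from B3LYP-D3(BJ)/def2-SVP; the barriers, electronic energies in the gas phase, count from the reactant at its lowest located minimum. From B3LYP/def2-SVP to B3LYP-D3(BJ)/def2-SVP this step's barrier goes from 21.6 kcal/mol to 20.4 kcal/mol: by -1.2 kcal/mol. Among the 151 steps of its class computed alike the median move is -2.3 kcal/mol; between -5.0 kcal/mol and -0.9 kcal/mol lie eight of ten: this step lies inside that span. In eight of ten or more of these steps the class's median, added to the barrier at B3LYP/def2-SVP, gave the barrier at B3LYP-D3(BJ)/def2-SVP to within 2.7 kcal/mol: on a next step of the class computed alike allow for that much. For this step the sum is 19.3 kcal/mol and the barrier at B3LYP-D3(BJ)/def2-SVP 20.4 kcal/mol: 1.1 kcal/mol apart, within the allowance. With the geometries unchanged, a better level, ωB97M-V/def2-TZVP, gives this step a barrier of 28.0 kcal/mol.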